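Note to self, start with what sits on and next to the reacting atoms, straight from the drawing: `C[NH:2]O.C=[C:1](C)[C:9](=O)O>>C[N:2](O)[C:9](=O)O.C=[CH:1]C`. In this step, as in every member of its class, a carbon-hydrogen bond forms, a carbon-nitrogen bond forms, a carbon-carbon bond breaks and a hydrogen-nitrogen bond breaks; the members are steps that start from two molecules, all from a public data set and recomputed here. The class takes in which changing bonds share an atom and leaves out all else in a structure; in size the members go up to 10 non-hydrogen atoms.

One molecule is methylhydroxylamine, `C[NH:2]O`. Its nitrogen N2 carries a methyl group, a hydroxyl group and H2, and H2 is the only hydrogen on N2. The other molecule is methacrylic acid, `C=[C:1](C)[C:9](=O)O`. Its C1 is an alkene carbon with a methylene end on the double bond, a methyl group and the carboxyl carbon C9, and C1 carries no hydrogen. C9 bears a carbonyl oxygen and a hydroxyl group, so the reacting carbon has two oxygens right on it, while the reacting nitrogen has one. Both molecules are drawn open-chain and neutral.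

Two bonds break and two form. N2-H2 breaks and H2-C1 forms, which hands the hydrogen from nitrogen to carbon. C9-C1 breaks and N2-C9 forms, which hands the carboxyl carbon from carbon to nitrogen. At the saddle point the reacting atoms form a ring of four atoms, running N2, H2, C1, C9. What is new in the products: N2 now bears the carboxyl carbon, giving the carbamic acid `C[N:2](O)[C:9](=O)O`, and C1 now bears the former H2, giving propene, `C=CC`.

Both barriers are electronic energies in the gas phase, counted from the separated molecules, on geometries from B3LYP-D3(BJ)/def2-SVP. From B3LYP/def2-SVP to B3LYP-D3(BJ)/def2-SVP this step's barrier goes from 64.8 kcal/mol to 58.8 kcal/mol: by -6.0 kcal/mol. For that change the class's median is -6.2 kcal/mol over 90 steps computed alike; eight of ten lie between -7.7 kcal/mol and -4.5 kcal/mol; this step lies inside that span. For a next step computed alike expect the barrier at B3LYP-D3(BJ)/def2-SVP within 1.7 kcal/mol of its barrier at B3LYP/def2-SVP plus the class's median: it held in eight of ten or more of these steps. Left as it stands, this step's 64.8 kcal/mol at B3LYP/def2-SVP lies 6.0 kcal/mol from its barrier at B3LYP-D3(BJ)/def2-SVP; the class's median added gives a sum of 58.6 kcal/mol, 0.2 kcal/mol away: within the allowance. This step is itself among the 90 steps counted.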